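In `CC[N:1]=[N+:7]=[N-:6]` the ethyl group sits on N1, the chain runs on through N7, and N6 stands at the far end with no substituent on it. In `C/[CH:5]=[CH:9]\[N+](=O)[O-]` the double bond joins C5, which carries a methyl group, to C9, which carries the nitro group. Each alkene carbon thus holds one hydrogen and one substituent, and the two ends of the azide chain are different atoms in their surroundings as well. Each end of the chain can meet each end of the double bond, and this opens a fork with two pairings.

On the nitro-bearing carbon at substituted nitrogen path, `CC[N:1]=[N+:7]=[N-:6].C/[CH:5]=[CH:9]\[N+](=O)[O-]>>CC[N:1]1[N:7]=[N:6][C@@H:5](C)[C@H:9]1[N+](=O)[O-]`, N1-C9 and N6-C5 form. On the nitro-bearing carbon at terminal nitrogen path, `CC[N:1]=[N+:7]=[N-:6].C/[CH:5]=[CH:9]\[N+](=O)[O-]>>CC[N:1]1[N:7]=[N:6][C@H:9]([N+](=O)[O-])[C@@H:5]1C`, N1-C5 and N6-C9 form. Either way two bonds form and a ring of five atoms closes, three of them nitrogen and two carbon. Either way N1-N7 drops to a single bond, and the carbon-carbon double bond drops to a single bond. The substituents stay where they are: ethyl on N1, methyl on C5, nitro on C9. The two products differ in their neighbours. In `CC[N:1]1[N:7]=[N:6][C@@H:5](C)[C@H:9]1[N+](=O)[O-]` the nitro-bearing C9 is bonded to the ethyl-bearing N1, whereas in `CC[N:1]1[N:7]=[N:6][C@H:9]([N+](=O)[O-])[C@@H:5]1C` C9 is bonded to N6 and the methyl-bearing C5 is bonded to N1.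

Three questions are open. How far has each new bond come at each transition state? How high is each barrier? Which of the two pairings does the calculation favour?

The bonds come into view at the saddle points, where the reacting atoms form a ring of five atoms on each path. By bond order is meant the Wiberg bond order in the IAO basis, at B3LYP-D3(BJ)/def2-SVP. For the pairing of N1 with C9, N1-C9 has covered 32% of the way to its product bond order at the transition state of the nitro-bearing carbon at substituted nitrogen path, and N6-C5 has covered 44% of the way to its product bond order. For the pairing of N1 with C5, N1-C5 has covered 41% of the way to its product bond order at the transition state of the nitro-bearing carbon at terminal nitrogen path, and N6-C9 has covered 32% of the way to its product bond order.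

Now the barriers. Read every energy as electronic energy at ωB97M-V/def2-TZVP on geometries from B3LYP-D3(BJ)/def2-SVP in the gas phase unless the sentence names something else, and every barrier as measured from the separated molecules. Between the two saddle points, from the nitro-bearing carbon at substituted nitrogen path to the nitro-bearing carbon at terminal nitrogen path the barrier in electronic energy above the separated molecules at ωB97M-V/def2-TZVP//B3LYP-D3(BJ)/def2-SVP in the gas phase goes down by 1.1 kcal/mol, from 17.6 kcal/mol to 16.5 kcal/mol. At ωB97M-V/def2-TZVP, the nitro-bearing carbon at terminal nitrogen path is favoured over the nitro-bearing carbon at substituted nitrogen path, of the paths computed. The levels tried are divided on this verdict, and it belongs to the level named beside it.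

Where do the two saddle points stand on their paths? In the calculation, the transition state is early in both paths, and the two paths are about the same in the mean share of their change in bond order that the two forming bonds have made and the synchronicity, all at the transition state. What differs between the two structures is the pairing itself: C9 meets N1 on one path and N6 on the other.

The products of the two pairings come next. The reaction energy in electronic energy between the separate, relaxed molecules of the two sides at ωB97M-V/def2-TZVP//B3LYP-D3(BJ)/def2-SVP in the gas phase on the nitro-bearing carbon at terminal nitrogen path, -30.8 kcal/mol, is higher than that on the nitro-bearing carbon at substituted nitrogen path, -35.2 kcal/mol. One further comparison concerns the level of the geometries themselves. The barrier in electronic energy above the separated molecules at B3LYP-D3(BJ)/def2-SVP in the gas phase on the nitro-bearing carbon at substituted nitrogen path, 10.8 kcal/mol, and that on the nitro-bearing carbon at terminal nitrogen path, 11.1 kcal/mol, are about the same.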